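`CC1(C)Cc2ncn(Cc3ccccc3)c2[C:1](=[O:7])C1.[IrH+:3]<-1<-2<-3<-45(<-[c]6(C)[c]1([c-]2(C)[c]3([c]46C)C)C)<-[NH2:4]CC[N:5]5S(=O)(c1ccc(C)cc1)=O`

The organic partner is a ketone: C1 carries O7, lies in a six-membered ring fused to an imidazole ring, and is bonded to the imidazole carbon next to the nitrogen with the benzyl group. A methylene carbon separates C1 from the ring carbon with two methyl groups, and no atom of the ketone is bonded to Ir3. You asked what it costs to reduce this ketone with an iridium hydride complex, and the answer starts from the step itself, ketone and hydride complex on the left, alcohol and iridium complex on the right: `CC1(C)Cc2ncn(Cc3ccccc3)c2[C:1](=[O:7])C1.[IrH+:3]<-1<-2<-3<-45(<-[c]6(C)[c]1([c-]2(C)[c]3([c]46C)C)C)<-[NH2:4]CC[N:5]5S(=O)(c1ccc(C)cc1)=O>>CC1(C)Cc2ncn(Cc3ccccc3)c2[C@@H:1]([OH:7])C1.[Ir+:3]<-1<-2<-3<-45([NH:4]CC[N:5]5S(=O)(c5ccc(C)cc5)=O)<-[c]5([c]1(C)[c]4(C)[c-]2(C)[c]35C)C`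

What happens here is the reduction of a carbonyl group by an iridium hydride and the amine bound beside it. The two molecules form a single complex at the start and at the end. The neural network potential OrbMol v2 yielded both energies and geometries. In the starting complex Ir3 carries pentamethylcyclopentadienyl and a tosylated ethylenediamine. On Ir3 sit H3, the hydride, and N4, the amine nitrogen that bears H4; N5, joined to N4 through two carbons, carries the tosyl group. The whole is neutral, as the charges drawn on the metal and on its ring cancel. By the drawing, C1-H3 and O7-H4 form while Ir3-H3 and N4-H4 break.

The forecaster was given the structures, the type of step, the method and a remark on the start, but no number. The forecaster took the metal for a saturated hydride, with the methylated ring donating strongly enough to make H3 properly hydridic, and it saw the tosyl group on N5 drawing density away and acidifying H4 on N4. It reasoned that the lone pair of N5 could move into the vacated site and steady the amido product. It judged the ketone a poorer acceptor than a simple one, as C1 was conjugated with the electron-rich imidazole ring and reduction sacrificed that conjugation, with the benzyl group adding modest crowding and the gem-dimethyl carbon mattering little. It took O7 for fairly basic, giving a strong hydrogen bond from H4 that lowered the start yet assisted the transfer. It pictured one concerted, asynchronous outer-sphere saddle, the hydride leading and the proton lagging, at a moderate barrier slightly raised by the deactivated carbonyl. It judged the step mildly uphill, as the new carbon-hydrogen and oxygen-hydrogen bonds and a retained alcohol-to-amido hydrogen bond only partly repaid the lost metal-hydride bond and conjugation. At the saddle it placed H3 well advanced toward C1 yet still bound to the metal.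

Here is what the calculation found. OrbMol v2 was fitted to ωB97M-V/def2-TZVPD; a small network trained at this level on similar steps corrected the electronic energies. Zero-point energy is not part of the electronic energies, while a hydrogen moves in this step. Counting starts at the starting minimum, with gas-phase electronic energy. The step takes a climb of 26.2 kcal/mol to the saddle point. The start is one located arrangement of the partners, in one conformer, which need not be the lowest. The guess of 12.0 kcal/mol for the barrier was 14.2 kcal/mol too low. Counted from the start, the final form is 9.3 kcal/mol higher, which leaves 16.9 kcal/mol for the reverse step. For end minus start the forecast came to 5.0 kcal/mol, 4.3 kcal/mol too low.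

Now follow H3 from the metal to C1. Ir3-H3 goes from 1.58 Å in the starting form to 1.96 Å at the top of the barrier, and C1-H3 is 1.22 Å at the top of the barrier and 1.10 Å in the final form. Then follow H4 from N4 to O7. N4-H4 is 1.02 Å in the starting form and 1.16 Å at the top of the barrier, and in the final form O7-H4 stands at 0.98 Å. The saddle-point length of O7-H4 is left out, as the method fixes it less well. Two angles describe the paths of the moving hydrogens. At the top of the barrier the angle Ir3-H3-C1 comes to 148°, and the angle N4-H4-O7 measures 164° at the top of the barrier. The carbonyl and the nitrogens on the metal move along with them. At the top of the barrier O7-C1 is 1.34 Å; it is 1.22 Å in the starting form and 1.42 Å in the final form. Ir3-N4 passes from 2.15 Å through 2.10 Å at the top of the barrier to 2.00 Å, and Ir3-N5 runs from 2.15 Å in the starting form to 2.10 Å at the top of the barrier and to 2.00 Å in the final form. Put together, the picture reads like this: at the transition state the hydride lies nearer to carbon than to the metal but still bridges both, and the proton is on the move. Set against that picture, the lengths from the forecast stand as follows. The guess for C1-H3 at the saddle point, 1.50 Å, proved 0.28 Å too long, and the guess for Ir3-H3 in the transition structure, 1.73 Å, came out 0.23 Å too short.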